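Which bonds have to be made in `C1CC[CH:8]=[N+:3]([O-:7])C1.c1cc([C:9]#[CH:6])ccn1>>c1cc([C:9]2=[CH:6][C@H:8]3CCCC[N:3]3[O:7]2)ccn1`? Two of them, you can see: C8-C6 and O7-C9.

The step drawn here, read from left to right, is a 1,3-dipolar cycloaddition of a nitrone to an alkyne.

Now read the partners atom by atom. In the nitrone, a six-membered ring holds C8 double-bonded to N3, and N3 carries a formal plus charge and bears O7, which carries a formal minus charge. In the alkyne, C6 and C9 share a triple bond, C6 bears a hydrogen, and C9 bears a six-membered aromatic ring containing nitrogen. What do you find in the product? C8-N3 drops to a single bond, and C6-C9 is drawn as a double bond. The atoms C9, C6, C8, N3 and O7 now make up a five-membered ring, which shares C8 and N3 with the old six-membered ring.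

The saddle point and the minima on both sides were optimised at B3LYP-D3(BJ)/def2-SVP, and every other level is a single point on those geometries. At the saddle point the reacting atoms form a ring of five atoms. So what are you asking now? How high is the barrier at each level, and how far apart do the levels put it?

Before any energy comes in, one convention: unless the sentence names something else, read every energy as electronic energy at B3LYP-D3(BJ)/def2-SVP in the gas phase and every barrier as measured from the separated molecules.

Take the shifts before the barriers themselves, one level at a time. Going from B3LYP-D3(BJ)/def2-SVP to PBE0-D3(BJ)/def2-TZVP//B3LYP-D3(BJ)/def2-SVP, in electronic energy in the gas phase, raises the barrier, counted from the separated molecules, by 2.9 kcal/mol. Now for the remaining level: going from B3LYP-D3(BJ)/def2-SVP to ωB97X-D/def2-SVP//B3LYP-D3(BJ)/def2-SVP, in electronic energy in the gas phase, raises the barrier, counted from the separated molecules, by 2.8 kcal/mol.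

And the barriers themselves? Here you have them in that same sequence: keeping the structures of the saddle point and of the minima on both sides as B3LYP-D3(BJ)/def2-SVP gave them, the barrier in electronic energy above the separated molecules in the gas phase is 3.3 kcal/mol at B3LYP-D3(BJ)/def2-SVP, 6.2 kcal/mol at PBE0-D3(BJ)/def2-TZVP and 6.1 kcal/mol at ωB97X-D/def2-SVP.

What about the two ends of the path? For the nitrone and the alkyne going to the product, the calculation arrives at a -50.6 kcal/mol reaction energy at B3LYP-D3(BJ)/def2-SVP in the gas phase, in electronic energy, between the separate, relaxed molecules of the two sides. Next comes a -52.1 kcal/mol reaction energy at PBE0-D3(BJ)/def2-TZVP//B3LYP-D3(BJ)/def2-SVP in the gas phase, in electronic energy, between the separate, relaxed molecules of the two sides. The remaining entry for you is a -55.9 kcal/mol reaction energy at ωB97X-D/def2-SVP//B3LYP-D3(BJ)/def2-SVP in the gas phase, in electronic energy, between the separate, relaxed molecules of the two sides.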